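`CC(C)/[CH:2]=[S+:1]/[O-:5].c1ccc([C:8]#[CH:6])nc1>>CC(C)[C@H:2]1[S:1][O:5][C:8](c2ccccn2)=[CH:6]1`

`CC(C)/[CH:2]=[S+:1]/[O-:5].CC(C)(C)[C:8]#[CH:6]>>CC(C)[C@H:2]1[S:1][O:5][C:8](C(C)(C)C)=[CH:6]1`

The two reactions shown share their class: either one, taken from left to right as drawn, is a 1,3-dipolar cycloaddition of a sulfine (a thiocarbonyl oxide) to an alkyne.

Same in both, the 2-pyridyl member and the tert-butyl member: the left-hand side is the sulfine plus a terminal alkyne, and the right-hand side is one neutral molecule with a ring of five atoms. The sulfine has an isopropyl group on C2, a double bond C2-S1, and O5 on S1, with a formal plus on S1 and a formal minus on O5. The alkyne is C6-C8, with its hydrogen on C6. The ring on the right runs C2, S1, O5, C8, C6 and back to C2. Two bonds are new there: C2-C6 forms and O5-C8 forms. C2-S1 drops to a single bond. C6-C8 is triple on the left and double on the right. The two formal charges are gone, and no connection between labelled atoms is lost. The one thing changed is the group on C8: a pyridine ring joined through the carbon next to its nitrogen in the 2-pyridyl member, a quaternary carbon carrying three methyl groups in the tert-butyl member. On both sides that group sits directly on C8, an atom whose bonds change.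

Lower means further towards the negative; at 1.0 kcal/mol or less apart, two reaction energies are too close to call; either member's reaction energy is a difference between the separate, relaxed molecules of the two sides: right-hand side less left-hand side; only the level changes; the reaction energies stay electronic and in the gas phase; the structures of reactants and products were optimised once, at B3LYP-D3(BJ)/def2-SVP, and both levels use them.

The 2-pyridyl member's reaction energy at B3LYP-D3(BJ)/def2-SVP amounts to -70.8 kcal/mol, the tert-butyl member's to -68.4 kcal/mol; the 2-pyridyl member's reaction energy is the lower of the two, by 2.4 kcal/mol.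

The reaction energies at B3LYP-D3(BJ)/def2-TZVP are -50.4 kcal/mol (the 2-pyridyl member) and -47.9 kcal/mol (the tert-butyl member): a difference of 2.5 kcal/mol, and the 2-pyridyl member lies lower.

On paper, the tert-butyl member's reaction forwards and the 2-pyridyl member's backwards add up to an exchange, whose energy is the tert-butyl member's reaction energy less the 2-pyridyl member's.

On going from B3LYP-D3(BJ)/def2-SVP to B3LYP-D3(BJ)/def2-TZVP the reaction energy of the 2-pyridyl member shifts by +20.4 kcal/mol, the one of the tert-butyl member by +20.5 kcal/mol; the difference was +2.4 kcal/mol and becomes +2.5 kcal/mol: a change of 0.1 kcal/mol.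

In this class, where 617 pairs of 500 reactions are counted, a reaction energy shifts by 18.9 kcal/mol in the median, a difference by 0.6 kcal/mol (sizes only); eight in ten differences change by 1.3 kcal/mol at most; of 470 pairs with a lower member at B3LYP-D3(BJ)/def2-SVP, that member is still the lower at B3LYP-D3(BJ)/def2-TZVP in 422, the other one in none, and the call is too close in 48; this pair was itself counted for the class.

If a pair is a new one of this class, carry the difference at B3LYP-D3(BJ)/def2-SVP over unchanged; eight times out of ten the difference at B3LYP-D3(BJ)/def2-TZVP lies within 1.3 kcal/mol of that; the ranking is kept in 422 of 470 ranked pairs; for a single reaction energy the median shift is 18.9 kcal/mol: at least twice a difference's 0.6 kcal/mol; the 1.3 kcal/mol reflects how the differences scatter, not how accurate either level is.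

In this pair the difference changes by 0.1 kcal/mol, within the rule's 1.3 kcal/mol; the ranking is the same both times: the 2-pyridyl member lies lower at B3LYP-D3(BJ)/def2-SVP and at B3LYP-D3(BJ)/def2-TZVP.

How often such an estimate holds was counted on some computed cases of the class; for further cases it may hold less often.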